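`C1CC12[CH:8]=[CH:4][CH:5]=[CH:9]2.C=C[CH:3]=[O:6]`

Two bonds have to be made here: C8-C3 forms and C9-O6 forms. No bond of the drawn structures is lost outright. Within the carbon ring of `C1CC12[CH:8]=[CH:4][CH:5]=[CH:9]2`, C8-C4 drops to a single bond, C5-C9 drops to a single bond, and C4-C5 rises to a double bond. In the aldehyde `C=C[CH:3]=[O:6]`, C3-O6 drops to a single bond. The vinyl group on C3 takes no part and stays as it is in `C=C[C@H:3]1[C@@H:8]2C3(CC3)[C@@H:9]([CH:5]=[CH:4]2)[O:6]1`, and the three-membered ring at the spiro carbon stays too.

What shape does the saddle point have? The reacting atoms C8, C4, C5, C9, O6 and C3 form a ring of six atoms there, and the approach is endo. The saddle point and the minima on both sides were optimised at B3LYP-D3(BJ)/def2-SVP in the gas phase; each other level named below is a single point on those geometries.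

Which convention do the energies have? It is this: unless something else is named, an energy here is an electronic energy at B3LYP-D3(BJ)/def2-SVP in the gas phase, and a barrier is counted from the separated molecules.

How high is the barrier at the level of the geometries, and what does a change of level do to it? Both questions stay open until the shifts have been told.

What does the dispersion term do? The calculation finds that at B3LYP-D3(BJ)/def2-SVP, in electronic energy, the D3(BJ) dispersion term lowers the barrier, counted from the separated molecules, by 7.3 kcal/mol.

What happens when only the basis set is exchanged? Here in electronic energy in the gas phase, the change from B3LYP-D3(BJ)/def2-SVP to B3LYP-D3(BJ)/6-31G(d)//B3LYP-D3(BJ)/def2-SVP moves the barrier, counted from the separated molecules, by 0.5 kcal/mol, which counts as about the same.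

And with a second functional in that same basis set? For this level, in electronic energy in the gas phase, the change from B3LYP-D3(BJ)/def2-SVP to M06-2X/6-31G(d)//B3LYP-D3(BJ)/def2-SVP moves the barrier, counted from the separated molecules, by 0.5 kcal/mol, which counts as about the same.

Two levels with a third functional remain. For one of them, in electronic energy in the gas phase, the change from B3LYP-D3(BJ)/def2-SVP to ωB97X-D/def2-SVP//B3LYP-D3(BJ)/def2-SVP raises the barrier, counted from the separated molecules, by 1.7 kcal/mol. For the other, in electronic energy in the gas phase, the change from B3LYP-D3(BJ)/def2-SVP to ωB97X-D/6-311+G(d,p)//B3LYP-D3(BJ)/def2-SVP raises the barrier, counted from the separated molecules, by 4.1 kcal/mol.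

What, then, are the barriers themselves? Level by level, on the geometries optimised at B3LYP-D3(BJ)/def2-SVP, the saddle point's and those of the minima on both sides, the barrier in electronic energy above the separated molecules in the gas phase comes to 21.1 kcal/mol at B3LYP-D3(BJ)/def2-SVP, 28.4 kcal/mol at B3LYP/def2-SVP, 20.6 kcal/mol at B3LYP-D3(BJ)/6-31G(d), 21.6 kcal/mol at M06-2X/6-31G(d), 25.1 kcal/mol at ωB97X-D/6-311+G(d,p) and 22.7 kcal/mol at ωB97X-D/def2-SVP.

Where does the product lie against the two separate reactants? At the level of the geometries the computed value is a -2.2 kcal/mol reaction energy in electronic energy between the separate, relaxed molecules of the two sides at B3LYP-D3(BJ)/def2-SVP in the gas phase. With the dispersion term left out it is a 5.3 kcal/mol reaction energy in electronic energy between the separate, relaxed molecules of the two sides at B3LYP/def2-SVP//B3LYP-D3(BJ)/def2-SVP in the gas phase. The exchanged basis set gives a -1.8 kcal/mol reaction energy in electronic energy between the separate, relaxed molecules of the two sides at B3LYP-D3(BJ)/6-31G(d)//B3LYP-D3(BJ)/def2-SVP in the gas phase. The second functional gives a -8.3 kcal/mol reaction energy in electronic energy between the separate, relaxed molecules of the two sides at M06-2X/6-31G(d)//B3LYP-D3(BJ)/def2-SVP in the gas phase. The third functional gives a -8.0 kcal/mol reaction energy in electronic energy between the separate, relaxed molecules of the two sides at ωB97X-D/def2-SVP//B3LYP-D3(BJ)/def2-SVP in the gas phase, and beside it stands a -2.8 kcal/mol reaction energy in electronic energy between the separate, relaxed molecules of the two sides at ωB97X-D/6-311+G(d,p)//B3LYP-D3(BJ)/def2-SVP in the gas phase.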